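Let us put the same two molecules on the board for both paths: `[O-:8][N+:3]#[C:6]Cl` and `[CH2:7]=[C:1](OC(C)=O)C(=O)OC`. In the three-atom unit, C6 carries the chlorine and is bonded to N3, and N3 is bonded to O8. In the other molecule, C1 carries the ester group and the acetoxy group, and a double bond joins it to the methylene end, C7. The two ends of the three-atom unit, C6 and O8, each have to find one end of that double bond, and there are exactly two ways to pair them. C1 is the substituted carbon of the pair, and the paths take their names from what it meets: carbon C6 or oxygen O8.

On the substituted carbon at carbon path, C6 meets C1 and O8 meets C7: `Cl[C:6]#[N+:3][O-:8].COC(=O)[C:1](OC(C)=O)=[CH2:7]>>COC(=O)[C@:1]1(OC(C)=O)[C:6](Cl)=[N:3][O:8][CH2:7]1`. The bonds C6-C1 and O8-C7 form. On the substituted carbon at oxygen path, C6 meets C7 and O8 meets C1: `Cl[C:6]#[N+:3][O-:8].COC(=O)[C:1](OC(C)=O)=[CH2:7]>>COC(=O)[C@@:1]1(OC(C)=O)[O:8][N:3]=[C:6](Cl)[CH2:7]1`. Here the bonds C6-C7 and O8-C1 form. Either way a ring of five atoms closes, made of C1, C6, N3, O8 and C7, and C1-C7 drops to a single bond while N3-C6 drops from a triple to a double bond. The chlorine, the ester group and the acetoxy group stay on the atoms that carry them now. What differs is the ring neighbour of C1 beside C7: C6 on one path, O8 on the other.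

That leaves us with open questions. How far have the new bonds come at each transition state? How high does each transition state stand above the two separated molecules? And what sets the two transition states apart?

In the calculation, the reacting atoms form a ring of five atoms at each transition state, and in each the carbonyl group of the methyl ester is s-cis to the C1-C7 double bond. Our yardstick for the new bonds is the bond order, and the bond orders are of Wiberg's kind, in the IAO basis, at B3LYP-D3(BJ)/def2-SVP. We walk along the pairing of C6 with C1 and O8 with C7 up to its saddle point. Here C6-C1 has made 24% of its change in bond order at the transition state of the substituted carbon at carbon path, and O8-C7 has made 27% of its change in bond order. Now we turn to the pairing of C6 with C7 and O8 with C1. Here C6-C7 has made 25% of its change in bond order at the transition state of the substituted carbon at oxygen path, and O8-C1 has made 14% of its change in bond order.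

How high are these two saddle points? From here on we need energies, and energies are given in electronic energy at ωB97M-V/def2-TZVP//B3LYP-D3(BJ)/def2-SVP in the gas phase, unless something else is named, and a barrier is counted from the separated molecules. With that on the board, going from the substituted carbon at oxygen path to the substituted carbon at carbon path raises the barrier in electronic energy above the separated molecules at ωB97M-V/def2-TZVP//B3LYP-D3(BJ)/def2-SVP in the gas phase by 2.9 kcal/mol, from 6.9 kcal/mol to 9.8 kcal/mol. For the fork as we have drawn it, the substituted carbon at oxygen path is favoured over the substituted carbon at carbon path, of the paths computed.

Where do the two rings end up? The reaction energy in electronic energy between the separate, relaxed molecules of the two sides at ωB97M-V/def2-TZVP//B3LYP-D3(BJ)/def2-SVP in the gas phase on the substituted carbon at oxygen path, -63.9 kcal/mol, is lower than that on the substituted carbon at carbon path, -57.3 kcal/mol.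

Now we set the two transition states side by side, one question at a time. Where do they stand along their paths? In the calculation, the transition state is early in both paths. How much of the bond making has happened at each? The mean share of their change in bond order that the two forming bonds have made at the transition state of the substituted carbon at oxygen path, 20%, is smaller than that at the transition state of the substituted carbon at carbon path, 26%. How evenly do the two new bonds share that change? The synchronicity at the transition state of the substituted carbon at carbon path, 0.95, is larger than that at the transition state of the substituted carbon at oxygen path, 0.70. For the pairing of C6 with C1 and O8 with C7, O8-C7 and C6-C1 are about equally far along at the transition state of the substituted carbon at carbon path.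

We finish with one more look at the barriers, this time with the method that supplied the geometries. The barrier in electronic energy above the separated molecules at B3LYP-D3(BJ)/def2-SVP in the gas phase on the substituted carbon at carbon path, 5.1 kcal/mol, is higher than that on the substituted carbon at oxygen path, 1.2 kcal/mol.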